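`Fc1cc(F)cc([C:6]#[N+:1][S-:2])c1.CS[CH:7]=[CH2:8]>>CS[C@H:7]1[S:2][N:1]=[C:6](c2cc(F)cc(F)c2)[CH2:8]1` and `Fc1ccccc1[C:6]#[N+:1][S-:2].CS[CH:7]=[CH2:8]>>CS[C@H:7]1[S:2][N:1]=[C:6](c2ccccc2F)[CH2:8]1`.

The pair shown is made of two reactions of a single class: each time, from left to right as drawn, a 1,3-dipolar cycloaddition of a nitrile sulfide to an alkene.

The single change between the two reactions is the aryl group on C6: a 3,5-difluorophenyl group in the 3,5-difluorophenyl member, a 2-fluorophenyl group in the 2-fluorophenyl member. Each left-hand side holds two separate molecules. One is the nitrile sulfide, in which C6 is triply bonded to N1 and N1 is singly bonded to S2, with a positive formal charge on N1 and a negative one on S2. The other is the alkene, with a C8-C7 double bond and a methylthio group on C7. Each right-hand side is one neutral molecule containing a five-membered ring. That ring runs through S2, N1, C6, C8 and C7. In both members, C6-C8 and S2-C7 are new bonds, and no bond breaks. C6-N1 is triple on the left and double on the right, and C8-C7 drops to a single bond. The aryl group stands on C6 on both sides, so it is attached directly to an atom whose bonds change. The fluorine atoms stand on the aryl ring, away from C6. In the 3,5-difluorophenyl member, the two fluorines occupy both meta carbons, each two ring bonds from the ring carbon bonded to C6. In the 2-fluorophenyl member, the one fluorine occupies an ortho carbon, one ring bond from that ring carbon.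

Two reaction energies within 1.0 kcal/mol of each other are too close to call; otherwise the more negative one is named as the lower; for both members the reaction energy is taken between the separate, relaxed molecules of the two sides, right-hand side less left-hand side; the reaction energies compared are electronic ones, for the gas phase; at neither level is a structure relaxed again: reactants and products stand as optimised at B3LYP-D3(BJ)/def2-SVP. The reaction energies at M06-2X/def2-TZVP are -49.6 kcal/mol (the 3,5-difluorophenyl member) and -46.0 kcal/mol (the 2-fluorophenyl member): the 3,5-difluorophenyl member is lower in reaction energy by 3.6 kcal/mol. Taken at ωB97M-V/def2-TZVP, the reaction energy is -55.6 kcal/mol in the 3,5-difluorophenyl member's case and -52.2 kcal/mol in the 2-fluorophenyl member's, so that the 3,5-difluorophenyl member lies 3.4 kcal/mol lower. The difference, the 2-fluorophenyl member's reaction energy less the 3,5-difluorophenyl member's, is itself a reaction energy: that of a formal exchange, the 2-fluorophenyl member's reaction run forwards and the 3,5-difluorophenyl member's run backwards. As the level changes, the 3,5-difluorophenyl member's reaction energy shifts by -6.0 kcal/mol, the 2-fluorophenyl member's by -6.2 kcal/mol: the difference goes from +3.6 kcal/mol to +3.4 kcal/mol, a change of 0.2 kcal/mol. Within the class (1,143 counted pairs from 638 reactions), by size, reaction energies shift by 6.0 kcal/mol in the median and differences change by 0.4 kcal/mol; eight in ten differences change by no more than 0.8 kcal/mol; 896 pairs can be ranked at M06-2X/def2-TZVP, and at ωB97M-V/def2-TZVP the ranking is unchanged in 829, reversed in none and lost, as too close, in 67; this pair was itself counted for the class. For a pair of the class that was not counted, carry the difference at M06-2X/def2-TZVP over unchanged; eight times out of ten the difference at ωB97M-V/def2-TZVP lies within 0.8 kcal/mol of that; in 829 of the 896 ranked pairs the lower member stays the same; one reaction energy alone shifts by 6.0 kcal/mol in the median, at least double the 0.4 kcal/mol of a difference; agreement between the two settings is counted; the accuracy of either level is a separate matter. This pair's own difference changes by 0.2 kcal/mol between the two settings, within the rule's 0.8 kcal/mol; the ranking is the same both times: the 3,5-difluorophenyl member lies lower at M06-2X/def2-TZVP and at ωB97M-V/def2-TZVP.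

How often such an estimate holds was counted on some computed cases of the class; for further cases it may hold less often.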